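How does the nitrogen of this cyano group come to sit on the alkene carbon at the other end of the chain, and how high is the climb?

Start with the drawing: `CN(C)C(=O)[C:9](=[CH2:2])[CH2:6][O:7][C:3]#[N:1]>>CN(C)C(=O)[C:9]([CH2:2][N:1]=[C:3]=[O:7])=[CH2:6]`. Read the groups off it one at a time. C9 carries the dimethylamide group and is the middle carbon of the three-carbon chain C2, C9, C6. C2 is a methylene end joined to C9 by a double bond. C6 is a methylene group joined to C9 by a single bond, and it also holds O7. O7 carries the cyano group, in which C3 is joined to N1 by a triple bond. Now compare the two sides of the arrow. N1-C2 forms and O7-C6 breaks. C9-C2 drops to a single bond, and C6-C9 rises to a double bond. C3-O7 rises to a double bond, and N1-C3 is drawn triple on the left and double on the right.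

The step drawn here, read from left to right, is a [3,3]-sigmatropic rearrangement of an allylic cyanate or thiocyanate to an isocyanate or isothiocyanate.

Before any numbers, consider what a forecaster expected from these structures alone. The forecaster pictured one concerted stage with no intermediate. The forecaster reasoned that the cyanate should turn into a much more stable isocyanate. It argued that this driving force should push the transition state toward the reactant side, so it expected an early transition state. The forecaster reasoned that the weak carbon-oxygen bond should break ahead of the forming nitrogen-carbon bond. The forecaster expected a shift that runs readily near room temperature, and it inferred its barrier from that.

Now we can walk along the path. The setting, unless another is named: electronic energy, B3LYP-D3(BJ)/def2-SVP, the gas phase, with a barrier measured from the minimum at the reactant end of the path. Also, by bond order is meant the Wiberg bond order in the IAO basis, by charge the IAO charge.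

Keep your eye on N1-C2 and O7-C6. Once 24% of the stretch of the path in which the bonds change lies behind, the electronic energy at B3LYP-D3(BJ)/def2-SVP in the gas phase has come to 16.4 kcal/mol above the minimum at the reactant end of the path; N1-C2 measures 2.49 Å (bond order 0.13), O7-C6 measures 1.92 Å (0.46).

Where does the transition state lie? 33% of the stretch of the path in which the bonds change lies before the transition state. As to the character of that point, the blind forecast that the transition state would be early does not hold: early or late is judged here by the bond orders: on average the two forming and breaking bonds have come 40% of their way at the transition state (early under 40%, late over 60%), which makes it central; the place on the way, in per cent of the stretch, is a second measure.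

How high is the climb? The calculation gives a 21.0 kcal/mol barrier above the minimum at the reactant end of the path, in electronic energy at ωB97M-V/def2-TZVP//B3LYP-D3(BJ)/def2-SVP in the gas phase. Beside it stands a 17.2 kcal/mol barrier above the minimum at the reactant end of the path, in electronic energy at B3LYP-D3(BJ)/def2-SVP in the gas phase. The blind forecast of 23.0 kcal/mol for the barrier in electronic energy above the minimum at the reactant end of the path at B3LYP-D3(BJ)/def2-SVP in the gas phase was 5.8 kcal/mol too high.

Do O7-C6 and N1-C2 change together or one after the other? The blind forecast that O7-C6 would change before N1-C2 along the path holds: along the path N1-C2 lags behind O7-C6. O7-C6 reaches half of its change at 26% of the stretch of the path in which the bonds change, and N1-C2 reaches half of its change at 57% of that stretch.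

How many stages does the path have? The blind forecast that the path would run in one stage holds: the path has a single stage.

Now look again at N1-C2 and O7-C6, on the far side of the transition state. Once 97% of the stretch of the path in which the bonds change lies behind, the electronic energy at B3LYP-D3(BJ)/def2-SVP in the gas phase has come to 14.2 kcal/mol below the minimum at the reactant end of the path; N1-C2 measures 1.51 Å (bond order 0.90), O7-C6 measures 2.82 Å (0.01). The path goes on beyond the point at 97% of that stretch: the energy there is still 14.7 kcal/mol above the minimum at the product end of the path. Overall, the calculation gives a -28.9 kcal/mol reaction energy between the minima at the two ends of the path, in electronic energy at B3LYP-D3(BJ)/def2-SVP in the gas phase.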